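`CC(C)(C)[C@@H:6]1[CH:3]=[CH:4][CH2:9][N:7]=[N:5]1>>CC(C)(C)/[CH:6]=[CH:3]\[CH:4]=[CH2:9].[N:7]#[N:5]`

`C[C@H:6]1[CH:3]=[CH:4][CH2:9][N:7]=[N:5]1>>C/[CH:6]=[CH:3]\[CH:4]=[CH2:9].[N:7]#[N:5]`

The two reactions drawn here belong to one class: read from left to right, each is a retro-Diels-Alder loss of dinitrogen from a 3,6-dihydropyridazine to a diene.

Same core in the tert-butyl member and the methyl member: a six-membered ring running C6, C3, C4, C9, N7, N5 and back to C6. It holds a carbon-carbon double bond, C3-C4, and a nitrogen-nitrogen double bond, N7-N5, with C6 and C9 as the two saturated carbons that link them. C9 is a methylene in both members and carries no substituent. Two bonds break in both reactions: C6-N5 and C9-N7. N7 and N5 leave as dinitrogen, with N7-N5 now a triple bond. The four carbons C6, C3, C4 and C9 stay as an open chain. In that chain C6-C3 rises to a double bond, C4-C9 rises to a double bond, and C3-C4 drops to a single bond. The products are this open-chain diene and dinitrogen. The one change between members is the group on C6: tert-butyl in the tert-butyl member, methyl in the methyl member. C6 loses its bond to N5, which puts the group directly on a reacting atom. The group is joined through a single carbon-carbon bond and stays on C6 in the diene.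

Both members' barriers are counted from the reactant at its lowest located minimum; a gap is called only where it is larger than 1.0 kcal/mol; the energies at both levels rest on the geometries optimised at B3LYP-D3(BJ)/def2-SVP; the numbers compared are electronic energies in the gas phase. The barriers at M06-2X/def2-TZVP are 19.5 kcal/mol for the tert-butyl member and 14.6 kcal/mol for the methyl member: the methyl member has the lower one, by 4.9 kcal/mol. For the tert-butyl member the barrier at ωB97M-V/def2-TZVP is 20.7 kcal/mol, for the methyl member it is 15.7 kcal/mol; between the two lies a gap of 5.0 kcal/mol, the methyl member being the lower. The change from M06-2X/def2-TZVP to ωB97M-V/def2-TZVP moves the tert-butyl member's barrier by +1.2 kcal/mol and the methyl member's by +1.1 kcal/mol: the gap (the methyl member's barrier less the tert-butyl member's) goes from -4.9 kcal/mol to -5.0 kcal/mol and so moves by 0.1 kcal/mol. For the 315 pairs counted in this class, which 253 reactions make up, a single barrier moves by a median of 1.1 kcal/mol, the gap of a pair by a median of 0.2 kcal/mol, signs left aside; eight of ten gaps keep within 0.3 kcal/mol; where the gap is called at M06-2X/def2-TZVP, in 146 pairs, the order holds at ωB97M-V/def2-TZVP in 133, turns in none and is too close to call in 13; this pair is among those counted. Where a further pair of the class comes in, the gap at M06-2X/def2-TZVP carries over to ωB97M-V/def2-TZVP as it is, within 0.3 kcal/mol in eight cases of ten; against a gap's 0.2 kcal/mol, a barrier's own median move is 1.1 kcal/mol: twice as much or more; how true either level is lies outside these numbers. Worked on this pair: a move of 0.1 kcal/mol, within the 0.3 kcal/mol that eight of ten keep; the methyl member has the lower barrier at M06-2X/def2-TZVP and at ωB97M-V/def2-TZVP alike: the order holds.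

How often such an estimate holds was counted on some computed cases of the class; for further cases it may hold less often.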